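`Cl[C:7]([CH:1]=[CH2:8])=[CH2:9].O=C[C:4](Br)=[CH2:6]`

I start with the bonds. C8-C6 forms. C9-C4 forms. These are the two new bonds, one at each end of the four-carbon chain of `Cl[C:7]([CH:1]=[CH2:8])=[CH2:9]`. Inside that chain, C8-C1 drops to a single bond and C7-C9 drops to a single bond. C1-C7 rises to a double bond. In the partner, `O=C[C:4](Br)=[CH2:6]`, C6-C4 drops to a single bond.

I check who carries what. C7 bears the chlorine. C4 bears the bromine and the aldehyde group. C8, C9 and C6 are methylene ends. C9 is joined to C4, so the carbon next to the chlorine-bearing one meets the bromine-bearing one. The product is `O=C[C@:4]1(Br)[CH2:9][C:7](Cl)=[CH:1][CH2:8][CH2:6]1`, a six-membered carbocycle with C4 as a stereocentre.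

Now the saddle point. The reacting atoms C8, C1, C7, C9, C4 and C6 form a ring of six atoms there. The diene part is s-cis and the approach is exo. The saddle point and the minima on both sides were optimised at B3LYP-D3(BJ)/def2-SVP. Every other level is a single point on those structures.

What do I want to know? How high is the barrier at the geometry's own level? What do the other two levels give for it? By how much does each differ from the first?

I fix the convention before any energy: barriers are counted from the separated molecules; unless something else is named they are given in electronic energy, in the gas phase, at B3LYP-D3(BJ)/def2-SVP.

I take the geometry's own level, then the two others, one name after another. In the calculation, the barrier in electronic energy above the separated molecules in the gas phase, always with the saddle point and the minima on both sides as optimised at B3LYP-D3(BJ)/def2-SVP, comes to 10.0 kcal/mol at B3LYP-D3(BJ)/def2-SVP, 13.4 kcal/mol at M06-2X/6-31G(d) and 17.9 kcal/mol at ωB97X-D/def2-TZVP.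

Next the reaction energies, same order of levels. The optimising level yields a reaction energy of -49.4 kcal/mol in electronic energy between the separate, relaxed molecules of the two sides at B3LYP-D3(BJ)/def2-SVP in the gas phase. The second level has a reaction energy of -54.2 kcal/mol in electronic energy between the separate, relaxed molecules of the two sides at M06-2X/6-31G(d)//B3LYP-D3(BJ)/def2-SVP in the gas phase. The third has a reaction energy of -48.5 kcal/mol in electronic energy between the separate, relaxed molecules of the two sides at ωB97X-D/def2-TZVP//B3LYP-D3(BJ)/def2-SVP in the gas phase.

Now the shifts in the barrier against the geometry's own level. For the second level, going from B3LYP-D3(BJ)/def2-SVP to M06-2X/6-31G(d)//B3LYP-D3(BJ)/def2-SVP, in electronic energy in the gas phase, raises the barrier, counted from the separated molecules, by 3.4 kcal/mol. For the third level, going from B3LYP-D3(BJ)/def2-SVP to ωB97X-D/def2-TZVP//B3LYP-D3(BJ)/def2-SVP, in electronic energy in the gas phase, raises the barrier, counted from the separated molecules, by 7.8 kcal/mol.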